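`Cc1ccc[n:7]c1.CC(C)[C:2](=[O:6])[O:9][OH:4]`

The bonds to be made, N7-O4 and H4-O6, and the bonds to be broken, O4-H4 and O4-O9, have their heavy atoms labelled in the reaction as drawn: `Cc1ccc[n:7]c1.CC(C)[C:2](=[O:6])[O:9][OH:4]>>Cc1ccc[n+:7]([O-:4])c1.CC(C)[C:2]([OH:6])=[O:9]`. The step drawn here, read from left to right, is an oxidation of a pyridine at nitrogen to its N-oxide by a peracid.

The first molecule is a six-membered ring with N7 as its one nitrogen atom. N7 is bonded to two ring carbons alone and is uncharged, and a methyl group stands on the ring carbon next but one to N7. The second molecule is a peracid with an isopropyl group on C2. C2 carries O6 by a double bond and O9 by a single bond. O9 is joined by a single bond to O4, and O4 carries H4. The peroxide link O4-O9 is thus the bond that separates the oxygen destined for N7 from the rest of the peracid. C2-O6 drops to a single bond, and O9-C2 rises to a double bond. New in the products are a nitrogen-oxygen bond, with a formal positive charge on N7 and a formal negative charge on O4, now bonded to N7 alone, and a carboxylic acid group at C2, in which O9 is the carbonyl oxygen and O6 the hydroxyl oxygen bearing H4.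

In this class two molecules meet at the saddle point; level, geometries and harmonic frequencies: B3LYP-D3(BJ)/def2-SVP; ideal gases, 298.15 K, 1 atm each; barriers count from the separated molecules. From electronic to Gibbs free energy a barrier adds three changes: zero-point energy, thermal enthalpy, and entropy times minus the temperature. In electronic energy the barrier is 11.5 kcal/mol, in free energy 22.1 kcal/mol: this step's correction comes to +10.6 kcal/mol. By itself the entropy term is +10.8 kcal/mol: two molecules that moved freely are one unit at the saddle point, and that motion is now vibration. 58 steps of the class are counted: their median correction is +10.2 kcal/mol, and four of five run from +9.7 kcal/mol to +12.4 kcal/mol; this step's correction lies inside that range. A margin of 2.2 kcal/mol around the electronic barrier plus 10.2 kcal/mol took in at least four in five of these steps: keep it for a further step. Applied here the rule yields 21.7 kcal/mol, the calculation 22.1 kcal/mol; that leaves 0.4 kcal/mol, which is inside the margin.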